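Of the bonds to be made and broken, the labelled reaction `CC[C:6](/[CH:1]=[N:2]/c1ccc(OC)cc1)=[N+:7]=[N-:4]>>CC[c:6]1[cH:1][n:2](-c2ccc(OC)cc2)[n:4][n:7]1` marks N2-N4 as the one that forms, and it marks none that breaks. As drawn, from left to right, this step is a ring closure of an alpha-diazoimine to a 1,2,3-triazole. The reactant is one open-chain molecule. Its diazo group runs from C6 through N7 to the terminal N4, with a formal positive charge on N7 and a formal negative charge on N4. C6 carries an ethyl group and is joined by a single bond to C1. C1 bears one hydrogen and is double-bonded to the imine nitrogen N2. N2 carries a phenyl ring with a methoxy group para to that nitrogen. Read along the skeleton, N2, C1, C6, N7 and N4 form a chain of five atoms, with the imine nitrogen at one end and the terminal diazo nitrogen at the other. N2-N4 forms and joins these two ends. In a Kekulé drawing of the product, N2-C1 and C6-N7 each drop to a single bond and C1-C6 rises to a double bond. What is new in the product is a five-membered ring that holds three nitrogens and two carbons and carries no formal charges, and N2 now bears the aryl group, C1 and N4.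

In the steps of this class one molecule passes through the saddle point; either barrier is a height above the minimum at the reactant end of the path; energies, harmonic frequencies and geometries are from B3LYP-D3(BJ)/def2-SVP, gas phase. At absolute zero the vibrations still hold energy, the zero-point energy; its change up to the saddle point corrects the electronic barrier. This step's barrier: 6.8 kcal/mol in electronic energy, 6.5 kcal/mol with zero-point energy; the correction is -0.3 kcal/mol. The class is counted over 39 steps: their median correction is -0.2 kcal/mol, and four in five of them fall between -0.3 kcal/mol and -0.1 kcal/mol; the step told here lies at the lower end of that range. The class's lesson for a further step: electronic barrier less 0.2 kcal/mol for the barrier with zero-point energy; a margin of 0.1 kcal/mol covered at least four in five counted steps. What the median correction gives here, 6.6 kcal/mol, misses the computed 6.5 kcal/mol by 0.1 kcal/mol: inside the margin.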